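`CC(C)/[CH:6]=[S+:1]/[O-:9].FC(F)(F)[C:2]#[CH:3]`

How do this sulfine and this alkyne end up in one ring, and how high is the way there?

Let us begin with the bonds. Two have to be made, C6-C3 and O9-C2, and the step as drawn is `CC(C)/[CH:6]=[S+:1]/[O-:9].FC(F)(F)[C:2]#[CH:3]>>CC(C)[C@H:6]1[S:1][O:9][C:2](C(F)(F)F)=[CH:3]1`. No bond has to be broken outright. C6-S1 drops to a single bond, and C3-C2, a triple bond as drawn in the alkyne, is drawn as a double bond in the ring.

Now take the two molecules one at a time. In `CC(C)/[CH:6]=[S+:1]/[O-:9]`, C6 carries one hydrogen and an isopropyl group and is double-bonded to S1. S1 bears a formal positive charge and is singly bonded to O9, which bears a formal negative charge. So C6, S1 and O9 make a chain of three atoms with two ends, C6 and O9. In `[CH:3]#[C:2]C(F)(F)F`, C2 carries the trifluoromethyl group and C3 carries a hydrogen.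

The drawn product is `CC(C)[C@@H:6]1[CH:3]=[C:2](C(F)(F)F)[O:9][S:1]1`. In it C6 is bonded to C3 and O9 to C2, so the trifluoromethyl group stands on the ring carbon next to oxygen. That molecule holds a ring of five atoms, with S1 between C6 and O9 and a double bond between C2 and C3. Neither formal charge remains in it.

The step drawn here, read from left to right, is a 1,3-dipolar cycloaddition of a sulfine (a thiocarbonyl oxide) to an alkyne.

Three things are open. Where along the path does the transition state lie? How high is the barrier? And do C6-C3 and O9-C2 change together or one after the other?

We need two conventions for the walk. The level is B3LYP-D3(BJ)/def2-SVP in the gas phase and the energies are given in electronic energy, unless something else is named; a barrier is counted from the complex of the two partners. By bond order is meant the Wiberg bond order in the IAO basis, by charge the IAO charge.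

Now we walk the path from the reactant end toward the product end. Each place on it is named by how far it lies along the stretch of bond change. Look at the two gaps, C6-C3 and O9-C2, and at the energy. At 2% of the stretch of the path in which the bonds change the electronic energy at B3LYP-D3(BJ)/def2-SVP in the gas phase is 6.5 kcal/mol above the complex of the two partners, with C6-C3 at 2.63 Å (bond order 0.07), O9-C2 at 2.52 Å (0.07).

Next we look for the top of the barrier, the saddle point of the path. The transition state lies at 38% of the stretch of the path in which the bonds change. Judged by how far the bond changes have come, the transition state is early.

How high is that saddle point? The calculation has a barrier in electronic energy above the complex of the two partners at B3LYP-D3(BJ)/def2-SVP in the gas phase that comes to 13.1 kcal/mol. Beside it stands a barrier in electronic energy above the complex of the two partners at ωB97M-V/def2-TZVP//B3LYP-D3(BJ)/def2-SVP in the gas phase that comes to 20.5 kcal/mol.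

Then comes your question about the two new bonds, taken as a pair. Along the path the bonds change in one stage. For each bond on its own, the calculation marks one place on the stretch. C6-C3 is half changed at 50% of the stretch of the path in which the bonds change. O9-C2 is half changed at 57% of that stretch.

Further along the path, look again at the same two distances, at their bond orders and at the energy. At 96% of the stretch of the path in which the bonds change the electronic energy at B3LYP-D3(BJ)/def2-SVP in the gas phase is 40.1 kcal/mol below the complex of the two partners, with C6-C3 at 1.64 Å (bond order 0.96), O9-C2 at 1.45 Å (0.98). At 96% of that stretch the path is not yet at its end: the energy there lies 26.5 kcal/mol above the minimum at the product end of the path. The step has a reaction energy of -66.6 kcal/mol in electronic energy between the minima at the two ends of the path at B3LYP-D3(BJ)/def2-SVP in the gas phase. The def2-SVP basis is too small for the bonds of oxidised sulfur. On the same geometries the more reliable ωB97M-V/def2-TZVP gives this step a reaction energy of -56.2 kcal/mol.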